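`CO[C:6]([O:3][C@@H:5](OC(C)C)[CH:9]=[CH2:2])=[CH2:4]>>CO[C:6](=[O:3])[CH2:4][CH2:2]/[CH:9]=[CH:5]/OC(C)C`

`CO[C:6]([O:3][C@@H:5](C1CC1)[CH:9]=[CH2:2])=[CH2:4]>>CO[C:6](=[O:3])[CH2:4][CH2:2]/[CH:9]=[CH:5]/C1CC1`

The two reactions drawn here belong to one class: read from left to right, each is a Claisen-type [3,3]-sigmatropic rearrangement of an allyl vinyl or allyl aryl ether, sulfide or amine.

The isopropoxy member and the cyclopropyl member share one reacting chain of six atoms: C4, C6, O3, C5, C9 and C2. At one end stands the methylene carbon C4, double-bonded to C6, which also carries a methoxy group and O3. O3 leads on to C5, and C5 to C9, which is double-bonded to the terminal methylene carbon C2. In both reactions C4-C2 forms and O3-C5 breaks. In the same step C6-O3 rises to a double bond, C5-C9 rises to a double bond, C4-C6 drops to a single bond and C9-C2 drops to a single bond. The one group that is changed sits on C5, itself a reacting atom and one end of the bond that breaks. In the isopropoxy member C5 carries an isopropoxy group, joined through its oxygen; in the cyclopropyl member it carries a cyclopropyl group, a three-membered carbon ring joined through one of its carbons. Each product is a methyl ester, with C6 as the carbonyl carbon and O3 as the carbonyl oxygen. C4 and C2 are now two methylene groups leading to C9. The double bond at C5-C9 is drawn trans, with the changed group on C5.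

Each structure is the one optimised at B3LYP-D3(BJ)/def2-SVP, whatever the level of its energy; a gap is called only where it is larger than 1.0 kcal/mol; either member's barrier starts from the reactant at its lowest located minimum; the numbers compared are electronic energies in the gas phase. Each member's transition state is a boat; the chair paths are not compared here.

At M06-2X/def2-TZVP one finds a barrier of 21.9 kcal/mol for the isopropoxy member and of 26.0 kcal/mol for the cyclopropyl member; between the two lies a gap of 4.1 kcal/mol, the isopropoxy member being the lower.

At ωB97M-V/def2-TZVP the calculation gives 21.1 kcal/mol for the isopropoxy member and 24.9 kcal/mol for the cyclopropyl member: the isopropoxy member has the lower barrier, by 3.8 kcal/mol.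

From M06-2X/def2-TZVP to ωB97M-V/def2-TZVP the isopropoxy member's barrier moves by -0.8 kcal/mol and the cyclopropyl member's by -1.1 kcal/mol; with its sign, as the cyclopropyl member's barrier less the isopropoxy member's, the gap reads +4.1 kcal/mol and then +3.8 kcal/mol: a move of 0.3 kcal/mol.

Taking the counted pairs of the class together, 1,459 pairs of 1,490 reactions, the median size of a barrier's move is 1.2 kcal/mol, that of a gap's move 0.2 kcal/mol; 0.4 kcal/mol or less is the move of eight gaps in ten; of the 820 pairs whose gap is called at M06-2X/def2-TZVP, the order at ωB97M-V/def2-TZVP is the same in 753, the reverse in none and too close to call in 67; this pair is one of those counted.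

For a further pair of this class, the gap at ωB97M-V/def2-TZVP is usually found within 0.4 kcal/mol of the gap at M06-2X/def2-TZVP; the barriers themselves move at least twice as far: 1.2 kcal/mol in the median against 0.2 kcal/mol; these numbers leave aside how near either level comes to the truth.

Worked on this pair: a move of 0.3 kcal/mol, within the allowance of 0.4 kcal/mol; the pair's order holds: the isopropoxy member has the lower barrier at M06-2X/def2-TZVP and at ωB97M-V/def2-TZVP.

How often such an estimate holds was counted on some computed cases of the class; for further cases it may hold less often.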